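Start with the groups that sit on and next to the reacting atoms, all of which you can read straight off the reaction as drawn: `CS[C:7](=[S:6])[O:8][CH2:2][CH2:5]c1ccoc1>>CS[C:7]([SH:6])=[O:8].c1cc([CH:5]=[CH2:2])co1`. The step drawn here, read from left to right, is a Chugaev elimination. What do you have on the left? One molecule, `CS[C:7](=[S:6])[O:8][CH2:2][CH2:5]c1ccoc1`. Take C7: this carbon bears a methylthio group, the sulfur S6 by a double bond and the oxygen O8 by a single bond. O8 carries a chain of two carbons. C2 is the methylene carbon on O8, and C5 is the methylene carbon bonded to C2. What else sits on C5? A furan ring, a five-membered ring with one oxygen, joined to C5 through a ring carbon that has no bond to the ring oxygen. One of the two hydrogens on C5 is H5, and this is the hydrogen that changes its partner. Which bonds change, then? H5-S6 forms and H5-C5 breaks, which carries H5 from carbon to sulfur. C2-O8 breaks as well, and the chain parts from the oxygen. C5-C2 rises to a double bond, O8-C7 rises to a double bond, and C7-S6 drops to a single bond. The furan ring and the methylthio group take part in none of these changes. At the saddle point the reacting atoms form a ring of six atoms: H5, S6, C7, O8, C2 and C5. And on the right? Two molecules stand there: `CS[C:7](=[O:8])[SH:6]`, in which C7 now bears a carbonyl oxygen and a sulfur carrying H5, and `C=Cc1ccoc1`, in which the furan ring now bears a vinyl group. On geometries from B3LYP-D3(BJ)/def2-SVP throughout: electronic energies in the gas phase, with barriers from the reactant at its lowest located minimum. This step's barrier is 46.2 kcal/mol at M06-2X/def2-TZVP and 44.4 kcal/mol at ωB97M-V/def2-TZVP: it moves by -1.8 kcal/mol. Its class, 105 steps computed alike, has a median of -1.6 kcal/mol for that change, with eight of ten from -2.0 kcal/mol to -1.1 kcal/mol: this step lies inside that span. For a next step of this class computed alike: add the class's median to the barrier at M06-2X/def2-TZVP and allow for 0.5 kcal/mol: in eight of ten or more of these steps the sum lay that near the barrier at ωB97M-V/def2-TZVP. For this step the sum is 44.6 kcal/mol and the barrier at ωB97M-V/def2-TZVP 44.4 kcal/mol: 0.2 kcal/mol apart, within the allowance; without the median added the miss is 1.8 kcal/mol; this step is itself among the 105 steps counted.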